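For the step below, what does "the barrier" mean, given that one saddle point can be quoted as several different numbers?

The step as drawn is `CC(=O)/[CH:4]=[N+:2](/C)[O-:5].C1COC(C[C:7]#[CH:3])O1>>CC(=O)[C@H:4]1[N:2](C)[O:5][CH:3]=[C:7]1CC1OCCO1`. C4 carries a hydrogen and an acetyl group and is doubly bonded to N2, which bears a methyl group and O5; N2 is formally positive and O5 formally negative. On the other partner, C3 is the terminal alkyne carbon with its hydrogen, and C7 bears a methylene group that links it to a five-membered ring with two oxygen atoms. Two bonds form, C4-C7 and O5-C3, and C4-N2 drops to a single bond. C7-C3 is drawn triple on the left and double on the right. The new ring holds C4, N2, O5, C3 and C7. As drawn, from left to right, this step is a 1,3-dipolar cycloaddition of a nitrone to an alkyne. At the transition state the reacting atoms form a ring of five atoms, and the carbonyl group on C4 is s-trans.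

How high is the barrier at this saddle point? From which starting point is it counted? How far does the number move when the level changes on the same geometries, and when a continuum surrounds the molecules?

One convention comes first: unless something else is named, barriers are counted from the separated molecules and given in electronic energy, in the gas phase, at ωB97M-V/def2-TZVP//B3LYP-D3(BJ)/def2-SVP. This saddle point has a barrier of 11.3 kcal/mol in electronic energy above the separated molecules at ωB97M-V/def2-TZVP//B3LYP-D3(BJ)/def2-SVP in the gas phase.

Two partners offer two zeros: the separated molecules, and the complex that they form at the reactant end of the path. The second zero gives a barrier of 19.9 kcal/mol in electronic energy above the complex of the two partners at ωB97M-V/def2-TZVP//B3LYP-D3(BJ)/def2-SVP in the gas phase. How far apart do the two zeros lie? Counted from the complex of the two partners the barrier in electronic energy at B3LYP-D3(BJ)/def2-SVP in the gas phase is 11.7 kcal/mol higher than counted from the separated molecules. Keep basis-set superposition in mind: with a double-zeta basis, partners that sit close use each other's basis functions, so the complex and the saddle point both come out a few kcal/mol too low relative to the separated molecules.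

What happens when the structures stay and the level changes? Keeping the structures of the saddle point and of the minima on both sides as B3LYP-D3(BJ)/def2-SVP gave them, the barrier in electronic energy above the separated molecules in the gas phase is 5.6 kcal/mol at B3LYP-D3(BJ)/def2-SVP, 10.2 kcal/mol at M06-2X/6-311+G(d,p), 6.8 kcal/mol at M06-2X/6-31G(d), 14.7 kcal/mol at ωB97X-D/def2-TZVP and 11.3 kcal/mol at ωB97M-V/def2-TZVP. Each of the other levels stands at its own distance from the one that supplied the geometries. With B3LYP-D3(BJ)/def2-SVP as the reference, M06-2X/6-31G(d)//B3LYP-D3(BJ)/def2-SVP gives a barrier, counted from the separated molecules, that is 1.2 kcal/mol higher, in electronic energy in the gas phase, and with B3LYP-D3(BJ)/def2-SVP as the reference, M06-2X/6-311+G(d,p)//B3LYP-D3(BJ)/def2-SVP gives a barrier, counted from the separated molecules, that is 4.6 kcal/mol higher, in electronic energy in the gas phase. With B3LYP-D3(BJ)/def2-SVP as the reference, ωB97X-D/def2-TZVP//B3LYP-D3(BJ)/def2-SVP gives a barrier, counted from the separated molecules, that is 9.1 kcal/mol higher, in electronic energy in the gas phase.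

The surroundings come last, with two solvents and two continuum models for each. Going from the gas phase to a conductor-like polarizable continuum model of toluene at B3LYP-D3(BJ)/def2-SVP, in electronic energy, raises the barrier, counted from the separated molecules, by 3.2 kcal/mol, and going from the gas phase to the SMD (solvation model based on density) continuum model of toluene at B3LYP-D3(BJ)/def2-SVP, in electronic energy, raises the barrier, counted from the separated molecules, by 3.9 kcal/mol. The second solvent has its own pair of models. Going from the gas phase to a conductor-like polarizable continuum model of acetonitrile at B3LYP-D3(BJ)/def2-SVP, in electronic energy, raises the barrier, counted from the separated molecules, by 5.8 kcal/mol, and going from the gas phase to the SMD (solvation model based on density) continuum model of acetonitrile at B3LYP-D3(BJ)/def2-SVP, in electronic energy, raises the barrier, counted from the separated molecules, by 6.2 kcal/mol.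

What remains is where the step leads: to the ring of `CC(=O)[C@@H]1C(CC2OCCO2)=CON1C`. The path has a reaction energy that comes to -37.7 kcal/mol in electronic energy between the minima at the two ends of the path at B3LYP-D3(BJ)/def2-SVP in the gas phase. The same path has a reaction energy that comes to -41.1 kcal/mol in electronic energy between the minima at the two ends of the path at ωB97M-V/def2-TZVP//B3LYP-D3(BJ)/def2-SVP in the gas phase.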